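`[H]/[O+:3]=[C-:9]\[C:2](C)(OO)[C:8](=C)O`

The groups can be read straight off the drawing: C2 carries a methyl group and a hydroperoxy group, and its neighbour C8 carries a hydroxy group and a methylene end, in `[H]/[O+:3]=[C-:9]\[C:2](C)(OO)[C:8](=C)O>>C=[C:8](O)/[C:9]([OH:3])=[C:2](\C)OO`. This step is classed by the bonds that change in it: a carbon-carbon bond forms, a carbon-carbon bond breaks, a carbon-carbon single bond becomes a double bond and a carbon-oxygen double bond becomes a single bond; the other members are steps that start from one molecule, taken from a public data set and computed anew, that share this pattern. In the steps of one class the same bonds change and the same ones share an atom; the members have at most 10 non-hydrogen atoms. The reactant is one neutral molecule with a pair of charges drawn into it: O3 has a plus charge and a hydrogen, C9 has a minus charge, and a double bond joins the two. C9 has one other neighbour, C2, and C2 has four: C9, C8, the methyl carbon and the hydroperoxy oxygen. In this step C2-C8 breaks and C9-C8 forms. C9-O3 drops to a single bond, and C9-C2 rises to a double bond. At the saddle point C2, C8 and C9 make up a ring of three atoms, with O3 outside it. The product `C=[C:8](O)/[C:9]([OH:3])=[C:2](\C)OO` is an open chain in which the new C9-C8 bond joins two carbon-carbon double bonds. C9 now bears a hydroxy group, the drawn charges are gone, and C2 bears its methyl and hydroperoxy groups on the new double bond. Barriers from the minimum at the reactant end of the path, in electronic energy, in the gas phase, on geometries optimised at B3LYP-D3(BJ)/def2-SVP. At M06-2X/def2-TZVP this step's barrier is 27.8 kcal/mol, at ωB97M-V/def2-TZVP 30.2 kcal/mol: a move by +2.4 kcal/mol. That move has a median of +1.8 kcal/mol in its class (62 steps computed alike) and runs from +1.2 kcal/mol to +3.1 kcal/mol in eight of ten: this step lies inside that span. The barrier at ωB97M-V/def2-TZVP of a next step computed alike is estimated by its barrier at M06-2X/def2-TZVP with the class's median added, give or take 1.3 kcal/mol: eight of ten or more of the counted steps lay inside. This step's own barriers, 27.8 kcal/mol at M06-2X/def2-TZVP and 30.2 kcal/mol at ωB97M-V/def2-TZVP, differ by 2.4 kcal/mol; the sum with the median, 29.6 kcal/mol, is 0.6 kcal/mol off, within the allowance. The 62 steps counted include this step.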